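`[CH2:6]=[O+:3][O-:5].C[C:1]1=[CH:8]CCCC1=O>>C[C@@:1]12C(=O)CCC[C@@H:8]1[O:5][O:3][CH2:6]2`

`[CH2:6]=[O+:3][O-:5].O=C1CCC[CH:8]=[C:1]1F>>O=C1CCC[C@@H:8]2[O:5][O:3][CH2:6][C@:1]12F`

The pair shown is made of two reactions of a single class: from left to right as drawn, a 1,3-dipolar cycloaddition of a carbonyl oxide to an alkene each time.

The single change between the two structures is the group on C1: the methyl member has a methyl group there, the fluoro member a fluorine atom. Two molecules stand on the left-hand side of each reaction. One is the carbonyl oxide, an open chain of C6, O3 and O5 with a double bond between C6 and O3, a formal positive charge on O3 and a formal negative charge on O5. The other is a ketone with a six-membered ring that contains a carbon-carbon double bond. In that ring the double bond joins C1 and C8, and C1 is bonded to the ketone carbon. The right-hand side of each reaction is one bicyclic molecule, in which a five-membered ring with two neighbouring oxygen atoms shares one bond with the six-membered ring. Two new bonds stand on that side: C6-C1 and O5-C8. C6-O3 drops to a single bond, C1-C8 drops to a single bond, and the formal charges on O3 and O5 are gone. The changed group sits directly on C1, an atom whose bonds change, on both sides: on the left-hand side C1 is an alkene carbon, and on the right-hand side it is a ring-fusion carbon bonded to C6, C8, the ketone carbon and the group.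

Structures are not part of the comparison: reactants and products are those of B3LYP-D3(BJ)/def2-SVP, and so are the harmonic frequencies; which member has the lower, that is the more negative, reaction energy is said only for differences above 1.0 kcal/mol; neither the level nor the medium changes: each number is a reaction energy at B3LYP-D3(BJ)/def2-SVP in the gas phase; both reaction energies are defined alike: the difference between the separate, relaxed molecules of the two sides, with the left-hand side subtracted; free energy is meant at 298.15 K, with each molecule as an ideal gas at 1 atm; both reactions join two molecules into one; the entropy lost with the free motion of two molecules enters only the free energy, with a plus sign.

Taken in electronic energy, the reaction energy is -61.8 kcal/mol in the methyl member's case and -62.5 kcal/mol in the fluoro member's: too close to call, the difference being 0.7 kcal/mol.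

For the reaction energy in free energy the calculation returns -43.9 kcal/mol for the methyl member and -45.1 kcal/mol for the fluoro member: a difference of 1.2 kcal/mol, and the fluoro member lies lower.

The difference, the fluoro member's reaction energy less the methyl member's, is itself a reaction energy: that of a formal exchange, the fluoro member's reaction run forwards and the methyl member's run backwards.

From electronic energy to free energy, +17.9 kcal/mol is the shift of the methyl member's reaction energy and +17.4 kcal/mol that of the fluoro member's; the difference between the two changes by 0.5 kcal/mol, from -0.7 kcal/mol to -1.2 kcal/mol.

From 175 reactions of this class 196 pairs were formed and counted: by size, reaction energies shift by 17.9 kcal/mol in the median and differences change by 0.4 kcal/mol; eight in ten differences change by no more than 0.8 kcal/mol; a lower member can be named in electronic energy in 136 pairs: in free energy the same member is lower in 121, the other in none, and the call is too close in 15; this pair was itself counted.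

On a further pair from this class, carry the difference in electronic energy over unchanged; eight times out of ten the difference in free energy lies within 0.8 kcal/mol of that; the ranking is kept in 121 of 136 ranked pairs; the 0.4 kcal/mol of a difference compares with 17.9 kcal/mol for a reaction energy on its own: at least double; the accuracy of the harmonic treatment is not what these counts test.

This pair: a change of 0.5 kcal/mol in the difference, within the 0.8 kcal/mol that covers eight pairs in ten; and a ranking is possible in free energy (the fluoro member lower) but not in electronic energy.

How often such an estimate holds was counted on some computed cases of the class; for further cases it may hold less often.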